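A: One bond to make and one to break in `Cc1ccc([C:2]2=[CH:4][CH:1]=[CH:8][C@@:5]2(C)[CH:7]=O)cc1>>Cc1ccc([C:2]2=[C:5](C)[C@H:8]([CH:7]=O)[CH:1]=[CH:4]2)cc1`: C7-C8 forms and C7-C5 breaks.

B: Where do those atoms sit in the drawing?

A: Five of the labelled carbons make up the ring. Going round it one meets C2, C4, C1, C8 and C5, and C5 is joined back to C2. In the reactant the ring's double bonds are C4-C2 and C8-C1.

B: What does C5 carry?

A: C5 is the one saturated ring atom. It bears a methyl group and the formyl group, whose carbon is C7. C2 bears the tolyl group, and C4, C1 and C8 each bear one hydrogen.

B: So the formyl group travels between neighbouring ring atoms?

A: Yes. C5 and C8 are adjacent, so the formyl group moves one position along the ring, and the methyl group stays on C5. No hydrogen changes its place.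

B: The ring has two double bonds on each side of the arrow. Where do they land?

A: C5-C2 rises to a double bond and C1-C4 rises to a double bond. C8-C1 drops to a single bond and C4-C2 drops to a single bond.

B: And what is C8 in the product?

A: C8 is the saturated ring atom there, holding its hydrogen and the formyl group. It is a stereocentre as drawn, the role C5 has in the reactant. C5 is a doubly bonded ring atom carrying the methyl group alone.

B: And the tolyl group?

A: It stays on C2 in both structures, while the double-bond partner of C2 changes from C4 to C5.

B: How high is the barrier to this shift?

A: No structure was relaxed in a solvent: each number there rests on single points at the gas-phase geometries and is set against the gas phase; energies are electronic, at B3LYP-D3(BJ)/def2-SVP, the barrier counted from the minimum at the reactant end of the path; 0.5 kcal/mol or less counts as about the same.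

B: For this shift the calculation finds a barrier of 15.3 kcal/mol in the gas phase.

A: With the conductor-like model, acetonitrile raises the barrier by 0.2 kcal/mol; toluene raises it by 0.1 kcal/mol: both count as about the same as in the gas phase.

B: With SMD, acetonitrile lowers the barrier by 0.1 kcal/mol; toluene lowers it by 0.3 kcal/mol: both count as about the same as in the gas phase.

A: For each solvent the two continuum models, the conductor-like one and SMD, give barriers within 0.5 kcal/mol of each other.

B: By charge is meant the IAO charge.

A: The labelled atoms are the ring carbons C1, C2, C4, C5 and C8 and the formyl carbon C7; at them C7-C8 forms, C7-C5 breaks, C5-C2 and C1-C4 rise to double bonds, and C8-C1 and C4-C2 drop to single bonds.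

B: The labelled atoms bear about as much charge, whatever its sign, at the transition state as at the reactant end of the path.

A: Of every 100 steps computed alike whose labelled atoms bear about as much charge, signs aside, at the transition state, acetonitrile in the conductor-like model lowers the barrier in 46, leaves it about the same in 36 and raises it in 18: this step is one of the 36 with about the same barrier; in SMD acetonitrile leaves this step's barrier about the same.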